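The question: what is the barrier of the step drawn below, and how does its number change with the way it is quoted?

Drawn with labels, the step is `CC(=O)OC[C:3]([C-:7](C#N)[N+:4](c1ccccc1)=[CH2:6])=[O:2]>>CC(=O)OC[C:3]1=[C:7](C#N)[N:4](c2ccccc2)[CH2:6][O:2]1`. On the left, C7 carries the formal negative charge and the cyano group, and it is bonded to both N4 and the carbonyl carbon C3. N4 carries the formal positive charge and the phenyl group, and it is doubly bonded to the methylene end C6. C3 holds the carbonyl oxygen O2 and a methylene group that bears the acetate ester. The chain O2, C3, C7, N4, C6 therefore has a reactive atom at each end, and joining those ends closes a ring. On the right, C6-O2 is the new bond. C3-O2 drops to a single bond, C7-C3 rises to a double bond and N4-C6 drops to a single bond. The phenyl group and the cyano group stay on their atoms, and the side chain with the ester stays on C3. The product `CC(=O)OCC1=C(C#N)N(c2ccccc2)CO1` holds a five-membered ring and no formal charges.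

As drawn, from left to right, this step is a ring closure of an acyl azomethine ylide to a 4-oxazoline.

How high is the climb to the saddle point? Does the number shift with the starting point of the count? What do other levels give on the same geometries? And where does the step end in energy?

Here the level is ωB97M-V/def2-TZVP//B3LYP-D3(BJ)/def2-SVP in the gas phase, energies are told in electronic energy and a barrier is measured from the reactant at its lowest located minimum, save where something else is named. The calculation gives this ring closure a barrier that comes to 3.0 kcal/mol above the reactant at its lowest located minimum, in electronic energy at ωB97M-V/def2-TZVP//B3LYP-D3(BJ)/def2-SVP in the gas phase.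

Now the starting point. One molecule reacts here, so there is no pair of partners to count from. The end of the path is a starting point of its own, and the closure has a barrier that comes to 3.0 kcal/mol above the minimum at the reactant end of the path, in electronic energy at ωB97M-V/def2-TZVP//B3LYP-D3(BJ)/def2-SVP in the gas phase.

Next comes the level of theory, with the geometries left as they are. With the saddle point and the minima on both sides kept as optimised at B3LYP-D3(BJ)/def2-SVP, the barrier in electronic energy above the reactant at its lowest located minimum in the gas phase comes to 4.4 kcal/mol at B3LYP-D3(BJ)/def2-SVP, 3.9 kcal/mol at B3LYP-D3(BJ)/6-31G(d), 4.9 kcal/mol at M06-2X/6-31G(d), 3.9 kcal/mol at ωB97X-D/6-311+G(d,p) and 3.0 kcal/mol at ωB97M-V/def2-TZVP.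

Each of the other levels can also be set against the level of the geometry. For the first comparison, going from B3LYP-D3(BJ)/def2-SVP to B3LYP-D3(BJ)/6-31G(d)//B3LYP-D3(BJ)/def2-SVP, in electronic energy in the gas phase, moves the barrier, counted from the reactant at its lowest located minimum, by 0.5 kcal/mol: the two values count as about the same. Then, going from B3LYP-D3(BJ)/def2-SVP to M06-2X/6-31G(d)//B3LYP-D3(BJ)/def2-SVP, in electronic energy in the gas phase, moves the barrier, counted from the reactant at its lowest located minimum, by 0.5 kcal/mol: the two values count as about the same. Finally, going from B3LYP-D3(BJ)/def2-SVP to ωB97X-D/6-311+G(d,p)//B3LYP-D3(BJ)/def2-SVP, in electronic energy in the gas phase, moves the barrier, counted from the reactant at its lowest located minimum, by 0.5 kcal/mol: the two values count as about the same.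

That leaves the end of the step. The closure shows a -6.7 kcal/mol reaction energy between the minima at the two ends of the path, in electronic energy at B3LYP-D3(BJ)/def2-SVP in the gas phase. The step has a -12.7 kcal/mol reaction energy between the minima at the two ends of the path, in electronic energy at ωB97M-V/def2-TZVP//B3LYP-D3(BJ)/def2-SVP in the gas phase.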